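`C[C:3](=[O:4])/[CH:6]=[C:8](/C1OCCO1)[CH3:1]`

Notes to self, enone to dienol. Reading the drawing first: C3 carries a methyl group and the carbonyl oxygen O4, and it is joined to C6, a carbon with one hydrogen. C6 is double-bonded to C8. C8 bears a five-membered ring with two oxygens, plus the methyl carbon C1, which holds H1. As drawn, C1 and C3 stand on the same side of the double bond between C6 and C8.

The whole step: `C[C:3](=[O:4])/[CH:6]=[C:8](/C1OCCO1)[CH3:1]>>C/[C:3]([OH:4])=[CH:6]/[C:8](C1OCCO1)=[CH2:1]`.

As drawn, from left to right, this step is a [1,5] sigmatropic shift of hydrogen from a methyl group, cis to the carbonyl group, to the oxygen of an enone or enal, giving a dienol.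

Going through the bonds, H1-O4 forms and H1-C1 breaks. C3-O4 drops to a single bond, and so does C8-C6. C1-C8 rises to a double bond, and so does C6-C3.

What would this cost? The forecaster expected the main cost to lie in a hydrogen caught between carbon and oxygen while the pi system reorganizes. The forecaster reasoned that a basic carbonyl oxygen would ease the shift compared with an all-carbon one. The forecaster thought that the developing C1-C8 double bond should gain from conjugation with the new C6-C3 double bond. The forecaster judged the ring on C8 to be a spectator. For the energy of the step, the forecaster reasoned that the product would give up a strong carbon-oxygen double bond for a carbon-carbon double bond and a hydroxyl. The forecaster expected the extended diene conjugation to win back only part of that, so the step should end uphill.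

Now the energies: energies are given in electronic energy at ωB97M-V/def2-TZVP//B3LYP-D3(BJ)/def2-SVP in the gas phase and a barrier is counted from the reactant at its lowest located minimum, unless something else is named.

How high is the saddle point? The calculation lands on a barrier that comes to 31.3 kcal/mol in electronic energy above the reactant at its lowest located minimum at ωB97M-V/def2-TZVP//B3LYP-D3(BJ)/def2-SVP in the gas phase.

The blind forecast of 39.0 kcal/mol for the barrier in electronic energy above the reactant at its lowest located minimum at ωB97M-V/def2-TZVP//B3LYP-D3(BJ)/def2-SVP in the gas phase was 7.7 kcal/mol too high.

That is only the first of several ways to quote the same saddle point. Zero-point energy is the vibrational energy a molecule still holds at absolute zero. With that term included comes a barrier that comes to 28.7 kcal/mol in electronic energy with zero-point energy above the reactant at its lowest located minimum at ωB97M-V/def2-TZVP//B3LYP-D3(BJ)/def2-SVP in the gas phase. Enthalpy is the next kind, with a barrier that comes to 28.0 kcal/mol in enthalpy above the reactant at its lowest located minimum at ωB97M-V/def2-TZVP//B3LYP-D3(BJ)/def2-SVP in the gas phase. Free energy follows, and the harmonic treatment gives a barrier that comes to 29.6 kcal/mol in free energy (harmonic, 1 atm) above the reactant at its lowest located minimum at ωB97M-V/def2-TZVP//B3LYP-D3(BJ)/def2-SVP in the gas phase. Grimme's handling of the low modes gives a barrier that comes to 29.5 kcal/mol in free energy (low modes after Grimme, 1 atm) above the reactant at its lowest located minimum at ωB97M-V/def2-TZVP//B3LYP-D3(BJ)/def2-SVP in the gas phase. The final switch is the standard state, where the harmonic route gives a barrier that comes to 29.6 kcal/mol in free energy (harmonic, 1 M) above the reactant at its lowest located minimum at ωB97M-V/def2-TZVP//B3LYP-D3(BJ)/def2-SVP in the gas phase. The Grimme route there gives a barrier that comes to 29.5 kcal/mol in free energy (low modes after Grimme, 1 M) above the reactant at its lowest located minimum at ωB97M-V/def2-TZVP//B3LYP-D3(BJ)/def2-SVP in the gas phase.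

Now, where does the step lead?

The path ends on a reaction energy that comes to 10.1 kcal/mol in electronic energy between the minima at the two ends of the path at ωB97M-V/def2-TZVP//B3LYP-D3(BJ)/def2-SVP in the gas phase.

Beside it stands a reaction energy that comes to 11.4 kcal/mol in electronic energy between the minima at the two ends of the path at B3LYP-D3(BJ)/def2-SVP in the gas phase.

The step also has a reaction energy that comes to 7.7 kcal/mol in electronic energy between the reactant and the product, each at its lowest located minimum at ωB97M-V/def2-TZVP//B3LYP-D3(BJ)/def2-SVP in the gas phase.

The blind forecast of 10.0 kcal/mol for the reaction energy in electronic energy between the reactant and the product, each at its lowest located minimum at ωB97M-V/def2-TZVP//B3LYP-D3(BJ)/def2-SVP in the gas phase was 2.3 kcal/mol too high.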